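In `COC[C:6](=[CH2:7])[O:8][B:1](C)C.C[CH:4]=[O:5]>>COC[C:6]([CH2:7][C@H:4](C)[O:5][B:1](C)C)=[O:8]`, the left side holds two molecules. The first is a boron enolate, `[CH2:7]=[C:6](COC)[O:8][B:1](C)C`: C6 bears a methoxymethyl group, is double-bonded to the methylene end C7 and is singly bonded to O8, and O8 is bonded to B1, which carries two methyl groups. The second is acetaldehyde, `C[CH:4]=[O:5]`, in which C4 bears a methyl group and a hydrogen and is double-bonded to O5. The step drawn here, read from left to right, is an aldol addition of a boron enolate to an aldehyde over a ring of six in which boron passes from the enolate's oxygen to the aldehyde's. The right side holds one molecule, `COC[C:6](=[O:8])[CH2:7][C@H:4](C)[O:5][B:1](C)C`, a ketone with its carbonyl at C6 and a boron alkoxide at the same time, in which O5 links C4 to B1. Two bonds are new on the product side, C7-C4 and B1-O5, and O8-B1 is gone. C6-O8 rises to a double bond. C7-C6 drops to a single bond, and O5-C4 drops to a single bond as well. C7 is a methylene group between C6 and C4 in the product. C4 bears four different groups there, the methyl group, the hydrogen, O5 and C7, and it is drawn as a stereocentre with one configuration. The two levels differ in how the energy is computed, not in the structures: the geometries are those of B3LYP-D3(BJ)/def2-SVP; the comparison is of electronic energies in the gas phase; each reaction energy is taken between the separate, relaxed molecules of the two sides. For this step the calculation gives a reaction energy of -29.0 kcal/mol at M06-2X/def2-TZVP and of -29.9 kcal/mol at ωB97M-V/def2-TZVP; that is a shift of -0.9 kcal/mol. Over 54 counted steps of this class, the shift has a median of -0.7 kcal/mol, eight of ten from -1.0 kcal/mol to -0.2 kcal/mol; among those counted, this step lies inside that span. Given a further step of the class, the reaction energy at ωB97M-V/def2-TZVP is estimated as the one at M06-2X/def2-TZVP less 0.7 kcal/mol, with a margin of 0.5 kcal/mol, that span's farthest reach from its median; such a margin covers the move from one level to the other and says nothing of the error left at the second. Worked on this step, -29.0 kcal/mol less 0.7 kcal/mol makes -29.7 kcal/mol, against -29.9 kcal/mol at ωB97M-V/def2-TZVP; the two values lie 0.2 kcal/mol apart, inside the margin.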